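`N#C[C:5]#[N+:2][O-:1].COC[C:3](C(=O)OC)=[CH2:8]`

Note to self on this cycloaddition. On one partner, a cyano group sits directly on C5 of the nitrile oxide. On the other, C3 carries a methyl ester and a methoxymethyl group, while C8 is a bare methylene end with no substituent. The whole reaction as drawn: `N#C[C:5]#[N+:2][O-:1].COC[C:3](C(=O)OC)=[CH2:8]>>COC[C@:3]1(C(=O)OC)[C:5](C#N)=[N:2][O:1][CH2:8]1`.

Start with the nitrile oxide. C5 is triple-bonded to N2, N2 carries O1, and the drawing puts a formal positive charge on N2 and a formal negative charge on O1. C5 and O1 are the two ends of that three-atom unit. The alkene offers two carbons, C3 and C8, joined by a double bond. Which end meets which carbon? The drawn product answers that: C5 is bonded to C3, the carbon with the ester and the methoxymethyl group, and O1 is bonded to C8, the methylene end.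

So C5-C3 forms and O1-C8 forms in the same step. C5-N2 drops to a double bond, and C3-C8 drops to a single bond. N2-O1 is drawn as a single bond on both sides. The formal charges are gone from the product, and the cyano group and the ester come through as drawn.

The product is a five-membered ring, running C3, C5, N2, O1, C8 and back to C3, with the oxygen and the nitrogen adjacent. C3 now has four different substituents: the ring carbons C5 and C8, the ester and the methoxymethyl group. It is a stereocentre, drawn as one configuration. C5 holds on to its cyano group and stays double-bonded to N2 inside the ring.

At the saddle point the five reacting atoms form a ring, and the ester carbonyl group is s-cis to the reacting C3-C8 double bond. How high is the barrier to reach it?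

No structure was relaxed in a solvent: each number there rests on single points at the gas-phase geometries and is set against the gas phase; energies are electronic, at B3LYP-D3(BJ)/def2-SVP, the barrier counted from the complex of the two partners; 0.5 kcal/mol or less counts as about the same. For this ring closure the calculation gives a barrier of 13.5 kcal/mol in the gas phase. For acetonitrile, the conductor-like model raises the barrier by 0.4 kcal/mol; SMD raises it by 0.7 kcal/mol: the first counts as about the same as in the gas phase. For toluene, the conductor-like model raises the barrier by 0.2 kcal/mol; SMD raises it by 0.9 kcal/mol: the first counts as about the same as in the gas phase. Acetonitrile and toluene leave the barrier about where the other does, 0.2 kcal/mol apart, both in the conductor-like model. The charges are IAO charges. The labelled atoms are C5, N2 and O1 of the nitrile oxide and C3 and C8 of the alkene; at them C5-C3 and O1-C8 form, C5-N2 drops to a double bond and C3-C8 drops to a single bond, while N2-O1 is drawn single on both sides. The labelled atoms bear 0.18 e less charge, whatever its sign, at the transition state than at the reactant end of the path. Take 100 steps computed alike whose labelled atoms bear over 0.10 e less charge, signs aside, at the transition state: acetonitrile in the conductor-like model lowers the barrier in 31 of them, leaves it about the same in 36 and raises it in 33; this step is among the 36 with about the same barrier; in SMD acetonitrile raises this step's barrier.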